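Start with the bonds that have to be made and broken, and read them off the labels of this reaction: `C=[C:2]([C:7](C)=O)/[C:3](C)=[N:8]/C>>C=[C:2]=[C:3](C)[N:8](C)[C:7](C)=O`. Steps of two public data sets, computed anew, with the same pattern of forming, breaking and order-changing bonds between the same elements make up its class. Which bonds are they in this case? One bond is made, C7-N8, and one is broken, C7-C2. Now look at the molecule you begin with. The reactant is an open-chain molecule built around C2 and C3, two carbons joined by a single bond. What does C2 carry? A methylene end, held by a double bond, and the acetyl group, attached through its carbonyl carbon C7. What does C3 carry? A methyl group and a double bond to N8. This part of the molecule is an imine, and N8 bears a methyl group of its own. And C7? Besides C2, it holds a methyl group and a doubly bonded oxygen, the ketone of the molecule. You will find no hydrogen on C2, C3, C7 or N8. What has to happen to these atoms? The acetyl group leaves C2 and ends up on N8: C7-C2 breaks and C7-N8 forms as the new bond, in the same step. C3-C2 rises to a double bond, and C3-N8 drops to a single bond. At the saddle point the reacting atoms C2, C3, N8 and C7 form a ring of four atoms. The product is an allene with an amide nitrogen on it: C2 now bears two double bonds, one to the methylene end and one to C3, and N8 now bears three single bonds, to C3, to its methyl group and to the acetyl carbon C7. The geometries come from B3LYP-D3(BJ)/def2-SVP; the barriers, electronic energies in the gas phase, count from the minimum at the reactant end of the path. -0.3 kcal/mol: by so much this step's barrier moves from M06-2X/def2-TZVP, 46.0 kcal/mol, to ωB97M-V/def2-TZVP, 45.7 kcal/mol. Of its class 282 steps are computed alike: for them that move has a median of -0.1 kcal/mol, and eight of ten lie between -0.8 kcal/mol and +1.0 kcal/mol: this step lies inside that span. The class's median move, -0.1 kcal/mol, is small: what counts on a next step of this class computed alike is the allowance: the barrier at M06-2X/def2-TZVP with the median added came within 1.1 kcal/mol of the barrier at ωB97M-V/def2-TZVP in eight of ten or more of these steps. This step's own sum, 45.9 kcal/mol, misses its barrier at ωB97M-V/def2-TZVP by 0.2 kcal/mol: within the allowance; with nothing added the two barriers lie 0.3 kcal/mol apart; this step is itself among the 282 steps counted.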